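How high is the barrier of the step `CCC[S:3][O:5][CH2:7][C:1]#[C:2]C>>CCC[S@@:3]([C:2](C)=[C:1]=[CH2:7])=[O:5]`, how long are its two changing bonds at the transition state, and how far along the path does that transition state stand?

The forecaster reasoned that the sulfenate ester would rearrange to the sulfoxide in one pericyclic motion through a five-membered cyclic transition state of S3, O5, C7, C1 and C2. The step drawn here, read from left to right, is a [2,3]-sigmatropic rearrangement of a propargylic sulfenate to an allenyl sulfoxide.

The structures can be read directly. S3 carries the propyl chain and is bonded to O5. O5 is bonded to C7, a methylene carbon, and C7 is bonded to C1. C1 is joined to C2 by a triple bond, and C2 carries a methyl group. On the product side S3 is bonded to C2 and double-bonded to O5, while C2, C1 and C7 make up an allene with C7 as its methylene end. C2-S3 forms and C7-O5 breaks. Along the way C1-C7 rises to a double bond, O5-S3 rises to a double bond and C2-C1 drops from a triple to a double bond.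

The forecaster reasoned that soft, polarisable sulfur would bond to carbon at long range. It expected C2-S3 to begin forming while still distant from its final length. It reasoned that the sulfur-oxygen bond would gain strength as oxygen left carbon. The propyl group was thought to release electrons and help sulfur act as a nucleophile toward C2. The methyl group on C2 should slightly stabilise the developing centre there. The forecaster argued that bending the triple bond inside the ring would cost some energy and that the ring would be large enough to accommodate it. The forecaster inferred its barrier figure from these features.

The forecaster argued that a sulfoxide would be much more stable than a sulfenate ester and that the step would be strongly exothermic. It reasoned that such a step should have a saddle resembling the reactant. The forecaster concluded that the transition state would be early. C7-O5 should be only modestly stretched there. It expected C2-S3 to stay long because of that early character and the large radius of sulfur.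

The calculation locates a transition state with a single imaginary frequency of 292i cm-1, and the path has a single stage. C7-O5 makes up 64% of the stretching of the two forming and breaking bonds in the imaginary mode, and C2-S3 makes up 36% of the stretching of the two forming and breaking bonds in the imaginary mode.

For the breaking bond the calculation has C7-O5 at 1.43 Å at the reactant end of the path and C7-O5 at 1.93 Å at the transition state. The forecast of 1.95 Å for C7-O5 is 0.02 Å longer than the calculated value and counts as a hit.

For the forming bond the optimised structures have C2-S3 at 1.85 Å at the product end of the path and C2-S3 at 2.34 Å at the transition state. The forecast of 2.45 Å for C2-S3 is 0.11 Å longer than the calculated value and counts as a hit.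

Next comes the electronic picture of the saddle point. Bond orders are Wiberg bond orders in the IAO basis and charges are IAO charges, at B3LYP-D3(BJ)/def2-SVP. The forming and breaking bonds stand with C2-S3 with a bond order of 0.37 at the transition state and C7-O5 with a bond order of 0.45. Around the ring the calculation shows C1-C7 with a bond order of 1.44, O5-S3 with a bond order of 1.14 and C2-C1 with a bond order of 2.31. C2-S3 has covered 47% of the way to its product bond order, and C7-O5 has covered 53% of the way to its product bond order. On average the two forming and breaking bonds stand at 50% of their change in bond order. The blind forecast that the transition state would be early does not hold: the transition state is central.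

At the sulfur atom the calculation assigns S3 with a charge of 0.31 e at the reactant end of the path and S3 with a charge of 0.65 e at the transition state. For the oxygen atom bonded to it, the assignment is O5 with a charge of -0.50 e at the reactant end of the path and O5 with a charge of -0.66 e at the transition state.

What remains is the energy. Unless something else is named, an energy here is an electronic energy with zero-point energy at ωB97M-V/def2-TZVP on geometries from B3LYP-D3(BJ)/def2-SVP in the gas phase, and a barrier is counted from the reactant at its lowest located minimum. The step comes out with a reaction energy of -3.7 kcal/mol in electronic energy with zero-point energy between the separate, relaxed molecules of the two sides at ωB97M-V/def2-TZVP//B3LYP-D3(BJ)/def2-SVP in the gas phase. Going from the gas phase to the SMD (solvation model based on density) continuum model of toluene at B3LYP-D3(BJ)/def2-SVP, in electronic energy, moves the barrier, counted from the reactant at its lowest located minimum, by 0.8 kcal/mol, which counts as about the same. Going from the gas phase to the SMD (solvation model based on density) continuum model of acetonitrile at B3LYP-D3(BJ)/def2-SVP, in electronic energy, moves the barrier, counted from the reactant at its lowest located minimum, by 0.8 kcal/mol, which counts as about the same. For the height itself, keeping the structures of the saddle point and of the minima on both sides as B3LYP-D3(BJ)/def2-SVP gave them, the barrier in electronic energy with zero-point energy above the reactant at its lowest located minimum in the gas phase is 20.8 kcal/mol at B3LYP-D3(BJ)/def2-SVP, 22.1 kcal/mol at PBE0-D3(BJ)/def2-SVP, 17.0 kcal/mol at PBE0-D3(BJ)/def2-TZVP, 27.3 kcal/mol at ωB97X-D/def2-SVP and 22.6 kcal/mol at ωB97M-V/def2-TZVP. The blind forecast of 19.0 kcal/mol for the barrier in electronic energy with zero-point energy above the reactant at its lowest located minimum at ωB97M-V/def2-TZVP//B3LYP-D3(BJ)/def2-SVP in the gas phase lies 3.6 kcal/mol under the calculated value.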